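The forecaster saw two drawn structures, the list of bonds that change, and the method to be used. It saw no energy, no distance and no bond order. The starting ether is `CC(C)(C)O[CH2:4]/[CH:7]=[CH:5]\[CH:8]=[CH2:9]` and the product is `CC(C)(C)O/[CH:4]=[CH:7]/[CH:5]=[CH:8]\[CH3:9]`.

What do the drawings alone say? H4 sits on C4, the carbon that also carries the tert-butoxy oxygen. C4 is joined to C7, and the chain continues through C5 and C8 to the methylene end C9. In the product the former H4 stands on C9, which has become a methyl group. H4-C4 breaks and H4-C9 forms. C4-C7 rises to a double bond, and so does C5-C8. C7-C5 drops to a single bond, and so does C8-C9. The oxygen now stands on a doubly bonded carbon.

How would the hydrogen get across? The forecaster reasoned that the cis double bond places C4 and C8 on the same side of the chain, so that H4 could reach C9. It pictured a cyclic arrangement of the five carbons and the migrating hydrogen. The forecaster expected the transfer to go through without any intermediate.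

How high should the barrier be? The forecaster argued that the alkoxy group would weaken the bond from C4 to H4 by donating electron density. It reasoned that the product, with its oxygen on a conjugated chain, should be the stabler of the two ends. The forecaster concluded that the barrier should lie below that of the same shift in a chain without substituents.

Where should the hydrogen stand at the top? The forecaster thought that a chain without substituents would give equal distances to both carbons. It reasoned that the energy release should pull the saddle toward the starting side, so that the breaking bond should be the shorter of the two. The forecaster judged that the transition state would be central.

Now the geometry of the saddle point. On the side that the hydrogen leaves, the optimised structure has H4-C4 at 1.42 Å at the transition state, starting from H4-C4 at 1.11 Å at the reactant end of the path. The blind forecast of 1.36 Å for H4-C4 at the transition state came out 0.06 Å too short, which counts as a hit.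

On the receiving side, the same structure shows H4-C9 at 1.46 Å, on the way to H4-C9 at 1.10 Å at the product end of the path. For this distance, the blind forecast of 1.50 Å for H4-C9 at the transition state came out 0.04 Å too long, which counts as a hit.

How far have the two bonds to hydrogen changed at that point? A convention is needed here: by bond order is meant the Wiberg bond order in the IAO basis, by charge the IAO charge, at B3LYP-D3(BJ)/def2-SVP. In these terms H4-C4 has covered 49% of the way to its product bond order at the transition state, and H4-C9 has covered 46% of the way to its product bond order. On average the two forming and breaking bonds stand at 48% of their change in bond order. The carbon chain at this point carries a bond order of 1.29 for C4-C7, a bond order of 1.49 for C7-C5 and a bond order of 1.43 for C5-C8, and at the methylene end there is a bond order of 1.41 for C8-C9. As to the place of the saddle on the path, the blind forecast that the transition state would be central holds: the saddle point is central.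

What does the motion over the top look like? The vibrational analysis yields a single imaginary frequency of 1557i cm-1. Within that mode, of the stretching of the two forming and breaking bonds in the imaginary mode, H4-C4 makes up 52%, and of the stretching of the two forming and breaking bonds in the imaginary mode, H4-C9 makes up 48%.

That leaves the energies, and these need their convention too: barriers are counted from the minimum at the reactant end of the path; unless something else is named they are given in electronic energy, in the gas phase, at ωB97M-V/def2-TZVP//B3LYP-D3(BJ)/def2-SVP. Between its two ends the step has a reaction energy of -6.5 kcal/mol in electronic energy between the minima at the two ends of the path at ωB97M-V/def2-TZVP//B3LYP-D3(BJ)/def2-SVP in the gas phase. The climb to the saddle point comes out as a barrier of 31.5 kcal/mol in electronic energy above the minimum at the reactant end of the path at ωB97M-V/def2-TZVP//B3LYP-D3(BJ)/def2-SVP in the gas phase. The blind forecast of 31.0 kcal/mol for the barrier in electronic energy above the minimum at the reactant end of the path at ωB97M-V/def2-TZVP//B3LYP-D3(BJ)/def2-SVP in the gas phase came out 0.5 kcal/mol too low, which counts as a hit.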